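`CC(C)(C)OC[C:7]#[CH:6].C[S:3][OH:4]>>CC(C)(C)OC/[CH:7]=[CH:6]/[S@:3](C)=[O:4]`

`COC(=O)CC[C:7]#[CH:6].C[S:3][OH:4]>>COC(=O)CC/[CH:7]=[CH:6]/[S@@:3](C)=[O:4]`

The two reactions drawn here belong to one class: read from left to right, each is a syn addition of a sulfenic acid to an alkyne over five centres, giving the vinyl sulfoxide.

The single change between the two structures lies in the alkyne: in the tert-butoxy member a tert-butoxy group stands on the methylene carbon bonded to C7, and in the (methoxycarbonyl)methyl member a (methoxycarbonyl)methyl group stands on that methylene carbon. The changed group sits one atom away from C7, next to a reacting atom, and none of its own bonds forms or breaks. Each alkyne is terminal: C6 is the end carbon and bears one hydrogen, and C7 is the inner alkyne carbon. The tert-butoxy member's alkyne is an ether, and the (methoxycarbonyl)methyl member's is a methyl ester in which two methylene carbons separate the carbonyl carbon from C7. The partner in both is methanesulfenic acid, in which S3 carries a methyl group and O4, and O4 carries H4. In both reactions C6-S3 forms, C7-H4 forms and O4-H4 breaks. The C7-C6 triple bond becomes a double bond, and the S3-O4 single bond becomes a double bond. The products are vinyl sulfoxides: C6 carries the methylsulfinyl group and one hydrogen, C7 carries the former H4 and the chain, and O4 is the sulfinyl oxygen. The sulfinyl group and the chain stand trans across the double bond.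

The barriers are told in electronic energy, in the gas phase; a barrier means, for both members, the height above the separated molecules; a gap is called only where it is larger than 1.0 kcal/mol; one set of geometries, from B3LYP-D3(BJ)/def2-SVP, serves both levels. For the tert-butoxy member the barrier at B3LYP-D3(BJ)/def2-SVP is 6.3 kcal/mol, for the (methoxycarbonyl)methyl member it is 6.8 kcal/mol; at 0.5 kcal/mol apart the two are too close to call. At ωB97M-V/def2-TZVP, the tert-butoxy member has a barrier of 12.8 kcal/mol and the (methoxycarbonyl)methyl member one of 14.7 kcal/mol: the two lie 1.9 kcal/mol apart, and the tert-butoxy member has the lower barrier. The barriers move by +6.5 kcal/mol for the tert-butoxy member and by +7.9 kcal/mol for the (methoxycarbonyl)methyl member between B3LYP-D3(BJ)/def2-SVP and ωB97M-V/def2-TZVP; with its sign, as the (methoxycarbonyl)methyl member's barrier less the tert-butoxy member's, the gap reads +0.5 kcal/mol and then +1.9 kcal/mol: a move of 1.4 kcal/mol. With 212 pairs of 169 reactions of this class counted, a single barrier moves by a median of 6.2 kcal/mol, the gap of a pair by a median of 0.3 kcal/mol, signs left aside; eight of ten gaps keep within 0.6 kcal/mol; among the 99 pairs with a called gap at B3LYP-D3(BJ)/def2-SVP the order is the same at ωB97M-V/def2-TZVP for 91, the other way round for none and too close to call for 8; the count holds this pair too. If a further pair of this class is in question, the gap at ωB97M-V/def2-TZVP is usually found within 0.6 kcal/mol of the gap at B3LYP-D3(BJ)/def2-SVP; against a gap's 0.3 kcal/mol, a barrier's own median move is 6.2 kcal/mol: twice as much or more; the 0.6 kcal/mol comes from the spread of the gaps' moves and holds nothing of the error of either level. Here the gap moves by 1.4 kcal/mol and so lies beyond the 0.6 kcal/mol that eight of ten keep; too close to call at B3LYP-D3(BJ)/def2-SVP, the pair's order is called at ωB97M-V/def2-TZVP: the tert-butoxy member has the lower barrier.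

How often such an estimate holds was counted on some computed cases of the class; for further cases it may hold less often.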